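What is on the board today? `C[C@@H](O)[CH2:6][CH:9]=O` is the starting structure of the first reaction. Read it from the methyl end and you pass a methyl group, then a carbon that bears a hydroxyl group and is drawn with a defined configuration, then the methylene carbon C6, and then the aldehyde carbon C9. One hydrogen on C6 will be called H6, and the aldehyde hydrogen on C9 will be called H9. `C=[C:7](C)[CH2:1][CH2:5][CH:4]=O` is the starting structure of the second reaction. You again have an open chain with an aldehyde group at one end: the aldehyde carbon C4 is bonded to C5, C5 to C1, and C1 to C7. C7 is an alkene carbon, and it bears a methyl group and a double bond to a terminal methylene group. Keep both structures in front of you while you work through what changes.

Where does the first reaction end? In `C[C@@H](O)[CH:6]=[C:9]=O` and `[H][H]`. Follow the named hydrogens. C6-H6 breaks. C9-H9 breaks. H6-H9 forms, and those two hydrogens leave bonded to each other. C6-C9 rises to a double bond, while the carbon-oxygen double bond at C9 stays in place. You now have a ketene: C9 stands between a double bond to C6 and a double bond to oxygen. The aldehyde group of the start is gone. The hydroxyl group, its carbon and the methyl group are drawn exactly as they were.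

Now the second reaction, which ends in `[CH2:5]=[CH2:1]` and `C=[C:7](C)[CH:4]=O`. Here the named atoms are all carbons. C1-C7 breaks. C5-C4 breaks. C7-C4 forms, joining two carbons that stood apart in the starting structure, with C1 and C5 between them. C1-C5 rises to a double bond, and these two carbons leave as ethene, each with its hydrogens as drawn at the start. C7 keeps its methyl group and its double bond to the methylene group, and C4 keeps its hydrogen and its oxygen. What you have at the end that was absent at the start is an aldehyde group sitting directly on an alkene carbon, with ethene beside it.

Now lay the two drawings side by side. Both start from an open chain with an aldehyde group at one end, and neither drawing holds a ring. In the calculation the reacting atoms of each reaction form a ring of four atoms at the transition state. In both, a carbon-carbon bond that is single at the start is double at the end. The chains carry different groups: a hydroxyl group and a defined configuration in the first reaction, an alkene with its methyl group in the second reaction. The aldehyde group goes different ways too. In the first reaction it becomes the ketene unit; in the second reaction it travels intact, its carbon attached to a new partner. The carbon chain of the first reaction stays connected from end to end, and that of the second reaction is cut and joined anew.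

Read across the named atoms of both drawings, and in the first reaction a hydrogen is among the atoms whose bonds form or break, in the second reaction none is; both start from one molecule and end as more than one; the two are paired because their electronic barriers lie within 5.0 kcal/mol, their heavy atoms within three, they share no molecule and are not of one class.

All barriers here stand at ωB97M-V/def2-TZVP on geometries from B3LYP-D3(BJ)/def2-SVP in the gas phase; each barrier is counted from the minimum at the reactant end of the path. Zero-point and thermal terms come from a frequency calculation at B3LYP-D3(BJ)/def2-SVP, at 298.15 K.

The barrier of the first reaction, kind by kind, in kcal/mol: 85.3 (electronic energy), 79.2 (with zero-point energy), 79.1 (enthalpy), 79.6 (free energy, harmonic, 1 atm), 79.4 (free energy, low modes after Grimme, 1 M). The barrier of the second reaction, kind by kind, in kcal/mol: 88.6 (electronic energy), 85.8 (with zero-point energy), 85.6 (enthalpy), 86.8 (free energy, harmonic, 1 atm), 86.4 (free energy, low modes after Grimme, 1 M).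

Moving the standard state from 1 atm to 1 M leaves both free-energy barriers as they are: in each reaction one species goes in and one saddle point comes out. The low modes' treatment after Grimme moves the first reaction's barrier by about -0.1 and the second's by about -0.4 kcal/mol in the last step, apart from the standard state.

The second reaction's barrier is the higher in both: by 3.3 kcal/mol in electronic energy and by 7.0 kcal/mol in free energy (low modes after Grimme, 1 M), a gap wider by 3.7 kcal/mol. Zero-point energy gives -3.3, the step to enthalpy +0.1, the step to free energy -0.7 and the last step +0.2 kcal/mol to the first reaction's barrier less the second's; a plus raises the first reaction's barrier against the second's. No other step moves the gap as far as zero-point energy does; in 81 of every 100 pairs of this kind (a hydrogen at the changing bonds in one reaction alone; both from one molecule to more than one) chosen as this one is, computed alike, in which one step leads at all, the same step leads. Zero-point energy shifts the first reaction's barrier by -6.1 and the second reaction's by -2.8 kcal/mol; the lower of the two steps is the first reaction's.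

Look once more at the aldehyde end of the chain: C9-H9 is the bond from the aldehyde carbon to its own hydrogen, at the very end of the chain as drawn. The drawings show eight bonds to hydrogen at the start of the first reaction and ten at the start of the second. Above 2,500 cm-1 the first reaction has eight modes in the reactant and six at the saddle point, the second ten and ten; in both the first count equals the number of bonds to hydrogen atoms; the first reaction has two such modes fewer at its saddle point and two bonds to hydrogen that break, C6-H6 and C9-H9; the second reaction has none fewer and none that breaks. The first reaction's zero-point step has -8.5 from the modes above 2,500 cm-1 and +2.4 kcal/mol from all other modes together, the second's +0.7 and -3.5 kcal/mol: the part of the modes above 2,500 cm-1 is the lower in the first reaction. As in 82 of 100 pairs of this kind, the reaction with a hydrogen among the atoms whose bonds form or break has the lower zero-point step; this share is counted over all pairs of the kind, and asks only which zero-point step is the lower. The modes above 2,500 cm-1 are the stretches of the bonds to hydrogen; in the first reaction the two bonds to hydrogen that break have no such stretch at the saddle point, and these stretches' zero-point energy comes off the barrier; the modes above 2,500 cm-1 put 9.2 kcal/mol between the two zero-point steps, and all other modes together close 5.9 kcal/mol of that gap again.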